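The forecaster had the two drawn reactants, the drawn product, the list of bonds that change, and the method to be used. It had no geometry, no energy and no bond order from any calculation. To fix the names, partner A is `[O-:9][N+:3]#[C:6]C(F)(F)F`, which bears N3, C6 and O9, and partner B is `C[C:1](C)=[CH:5]C=O`, which bears C1 and C5. The whole change reads `FC(F)(F)[C:6]#[N+:3][O-:9].C[C:1](C)=[CH:5]C=O>>C[C:1]1(C)[O:9][N:3]=[C:6](C(F)(F)F)[C@@H:5]1C=O`. As drawn, C6 carries the trifluoromethyl group, C1 carries two methyl groups, and C5 carries one hydrogen and the aldehyde group. C6-C5 forms and O9-C1 forms, so a ring closes, and the drawn product `CC1(C)ON=C(C(F)(F)F)[C@@H]1C=O` holds a ring of five atoms.

From these drawings the forecaster reasoned that both new bonds would be made in a single transition state. It thought that C5 would be the easy place for C6 to attack, since C5 has no methyl groups on it. The trifluoromethyl group was thought to pull electron density away from C6 and to make that carbon hungry for electrons. C1 was expected to resist a close approach of O9 on account of its two methyl groups. The forecaster concluded that the carbon-carbon distance should be the shorter of the two at the transition state, and that the carbon-oxygen distance should be the longer.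

On the barrier, the forecaster judged the dipole with its trifluoromethyl group to be a reactive one. It also judged both partners to be short of electrons, and it reasoned that their orbitals would pair up poorly. The three substituents on the alkene were expected to make the approach harder still. The forecaster assumed a further cost for bringing two molecules into order, and it expected all of this to push the barrier up from what a reactive dipole alone would give.

On the place of the transition state, the forecaster argued that the new bonds would still be long against their final lengths, and that the reaction would release a good deal of energy. The guess it committed to was a central transition state.

Now to the optimised saddle point. The reacting atoms form a ring of five atoms there, with the aldehyde's carbonyl group s-cis to the reacting C1-C5 double bond. The carbon-carbon contact comes out as C6-C5 at 2.24 Å at the transition state. For this distance, the forecast of 2.20 Å for C6-C5 came out 0.04 Å too short, which counts as a hit. At the other end of the dipole the structure has O9-C1 at 2.39 Å. The forecast of 2.52 Å for O9-C1 came out 0.13 Å too long, which counts as a hit. For scale, the finished ring shows C6-C5 at 1.51 Å at the product end of the path and O9-C1 at 1.48 Å.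

How far have the bonds come at the saddle point? A convention is needed here: bond orders are Wiberg bond orders in the IAO basis and charges are IAO charges, at B3LYP-D3(BJ)/def2-SVP. By that measure, C6-C5 stands at 27% of its change in bond order at the transition state, and O9-C1 stands at 22% of its change in bond order. In the same terms, on average the two forming bonds stand at 24% of their change in bond order. As to where the saddle point lies along the way, the blind forecast that the transition state would be central does not hold: the saddle point is early.

The vibration that carries the system over the top is a single imaginary frequency of 386i cm-1. A small amount of charge passes between the two molecules: partner A has taken up 0.08 e of charge at the transition state.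

What does it cost to get there? The convention for the energies comes in at this point: barriers are counted from the complex of the two partners; unless something else is named they are given in free energy (harmonic, 1 M), in the gas phase, at ωB97M-V/def2-TZVP//B3LYP-D3(BJ)/def2-SVP. The climb can be split into what it costs to bend each molecule into its shape at the saddle point and what the two bent molecules get back from each other: the 17.9 kcal/mol of electronic energy to distort partner A, the 4.8 kcal/mol of electronic energy to distort partner B and the electronic interaction energy of -15.8 kcal/mol between them add up to the barrier of 6.9 kcal/mol in electronic energy above the separated molecules at B3LYP-D3(BJ)/def2-SVP in the gas phase. The end of the path is given by a reaction energy in free energy (harmonic, 1 M) between the minima at the two ends of the path at ωB97M-V/def2-TZVP//B3LYP-D3(BJ)/def2-SVP in the gas phase that comes to -40.9 kcal/mol. The climb to the saddle point comes out as a barrier in free energy (harmonic, 1 M) above the complex of the two partners at ωB97M-V/def2-TZVP//B3LYP-D3(BJ)/def2-SVP in the gas phase that comes to 17.6 kcal/mol. Against that number, the blind forecast of 22.0 kcal/mol for the barrier in free energy (harmonic, 1 M) above the complex of the two partners at ωB97M-V/def2-TZVP//B3LYP-D3(BJ)/def2-SVP in the gas phase came out 4.4 kcal/mol too high.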